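`C[Si](C)(C)C[C@H:5]1[CH:6]=[CH:9][CH2:3][N:2]=[N:8]1>>C[Si](C)(C)C/[CH:5]=[CH:6]/[CH:9]=[CH2:3].[N:2]#[N:8]`

`C[C@H:5]1[CH:6]=[CH:9][CH2:3][N:2]=[N:8]1>>C/[CH:5]=[CH:6]/[CH:9]=[CH2:3].[N:2]#[N:8]`

Each of the two reactions drawn here, read from left to right, is a retro-Diels-Alder loss of dinitrogen from a 3,6-dihydropyridazine to a diene.

What stays the same in the (trimethylsilyl)methyl member and the methyl member is the ring: each starting molecule is a six-membered ring holding two neighbouring nitrogens joined by a double bond, plus one carbon-carbon double bond. Going round the ring, the atoms run N8, C5, C6, C9, C3, N2. C3 is a plain methylene carbon, and C5 bears a hydrogen and the one substituent. The bond changes are the same in both reactions. C5-N8 breaks and C3-N2 breaks, and the ring opens. C5-C6 rises to a double bond, C9-C3 rises to a double bond, and C6-C9 drops to a single bond. N2-N8 ends as the triple bond of dinitrogen. The one change from member to member is the group on C5, an atom that loses its bond to nitrogen, so the group sits directly on a reacting atom. In the (trimethylsilyl)methyl member that group is a methylene carrying a trimethylsilyl group, with the silicon two bonds from C5; in the methyl member it is a plain methyl group. Each reaction gives dinitrogen and an open-chain diene, with C3 as its bare methylene end and the group still on C5, drawn trans across C5-C6.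

A gap is called only where it is larger than 1.0 kcal/mol; electronic energy and the gas phase apply to every barrier here; the two barriers have the same kind of zero: the reactant at its lowest located minimum; no structure is optimised anew for either level: the geometries are those of B3LYP-D3(BJ)/def2-SVP.

At B3LYP/def2-SVP one finds a barrier of 6.6 kcal/mol for the (trimethylsilyl)methyl member and of 8.3 kcal/mol for the methyl member, a gap of 1.7 kcal/mol with the (trimethylsilyl)methyl member as the lower.

At B3LYP-D3(BJ)/def2-SVP the calculation gives 8.0 kcal/mol for the (trimethylsilyl)methyl member and 8.4 kcal/mol for the methyl member; at 0.4 kcal/mol apart the two are too close to call.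

With the change of level the (trimethylsilyl)methyl member's barrier moves by +1.4 kcal/mol and the methyl member's by +0.1 kcal/mol; the methyl member's barrier less the (trimethylsilyl)methyl member's makes a gap of +1.7 kcal/mol before the change and of +0.4 kcal/mol after, a move of 1.3 kcal/mol.

Taking the counted pairs of the class together, 315 pairs of 253 reactions, 0.4 kcal/mol is the median size of a barrier's move and 0.3 kcal/mol that of a gap's; eight of ten gaps move by 0.8 kcal/mol or less; 159 of the pairs have a gap that is called at B3LYP/def2-SVP: at B3LYP-D3(BJ)/def2-SVP the order is kept in 128 of these, turned round in 1 and too close to call in 30; the count takes in this pair too.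

For a further pair of this class, what the gap is at B3LYP/def2-SVP serves as the estimate at B3LYP-D3(BJ)/def2-SVP, and eight of ten stay within 0.8 kcal/mol of that; a single barrier moves further, though by less than twice as much: 0.4 kcal/mol in the median against 0.3 kcal/mol; how true either level is lies outside these numbers.

The gap of this pair moves by 1.3 kcal/mol, which lies beyond the 0.8 kcal/mol that covers eight cases of ten; the order of the two is called at B3LYP/def2-SVP and too close to call at B3LYP-D3(BJ)/def2-SVP.

How often such an estimate holds was counted on some computed cases of the class; for further cases it may hold less often.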